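I am stuck on this step, `[H]/N=[CH:9]/[CH:3]=[C:4](O)O>>N=[C:9]=[CH:3][CH:4](O)O`: which bonds change, and how high is its barrier?

Begin with the groups at the reacting atoms as drawn. C9 carries H9 and a double bond to an imine nitrogen, which bears its own hydrogen; C4 carries two hydroxyl groups; C3, between them, carries one hydrogen and a double bond to C4.

In this step, as in every member of its class, a carbon-hydrogen bond forms, a carbon-hydrogen bond breaks, a carbon-carbon single bond becomes a double bond and a carbon-carbon double bond becomes a single bond; the members are steps that start from one molecule, all from a public data set and recomputed here.

Membership goes by the changing bonds and by which of them share an atom, not by what else the molecule bears; the largest member has 8 non-hydrogen atoms.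

Now take those changes by label. C4 and C9 are both bonded to C3 and not to each other, in an open chain of three carbons. The hydrogen that changes place is H9: C9-H9 breaks, and C4-H9 forms. C3-C9 rises to a double bond, and C4-C3 drops to a single bond. At the saddle point the reacting atoms C4, C3, C9 and H9 form a ring of four atoms. The product is a ketenimine: C9 now bears no hydrogen and carries double bonds to the nitrogen and to C3, and C4 now bears the former H9 beside its two hydroxyl groups, with four single bonds in all.

Measured from the minimum at the reactant end of the path, the two barriers share one level, B3LYP-D3(BJ)/def2-SVP in the gas phase, which also gave geometries and harmonic frequencies; in this class one molecule passes through the saddle point.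

Zero-point energy is what a molecule's vibrations keep at absolute zero; a barrier takes in its change from starting point to saddle point.

This step's barrier goes from 71.5 kcal/mol in electronic energy to 67.4 kcal/mol with zero-point energy: by -4.1 kcal/mol.

Among 194 steps of this class the correction runs from -4.6 kcal/mol to -3.4 kcal/mol in four cases of five, with -4.1 kcal/mol as its median; the step told here lies inside that range.

On a further step of the class take 4.1 kcal/mol off the electronic barrier and keep a margin of 0.7 kcal/mol: that held in at least four of five counted steps.

Applied here the rule yields 67.4 kcal/mol, the calculation 67.4 kcal/mol; that leaves 0.0 kcal/mol, which is inside the margin.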